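On the board we have `C=CC[N+:8](=[CH2:2])[O-:3].C[C:4]#[C:7]C>>C=CC[N:8]1[CH2:2][C:4](C)=[C:7](C)[O:3]1`. N8 carries an allyl group and stands between the bare methylene end C2 and the oxygen O3, with a formal plus on N8 and a formal minus on O3. Each alkyne carbon, C4 and C7, carries one methyl group and nothing else.

As drawn, from left to right, this step is a 1,3-dipolar cycloaddition of a nitrone to an alkyne.

Two bonds form, C2-C4 and O3-C7, and a ring of five atoms closes in the product. C2-N8 drops to a single bond. The triple bond C4-C7 appears as a double bond in the ring.

How high should the climb be? The forecaster reasoned that neither partner carries an activating group. It expected a mediocre frontier-orbital match. The forecaster judged the allyl group a spectator. The forecaster reasoned that two pi bonds are traded for two new sigma bonds. The weak nitrogen-oxygen bond in the product should temper the gain, and the step should still run downhill.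

Before we write down any energy, unless the sentence names something else, read every energy as electronic energy at ωB97M-V/def2-TZVP on geometries from B3LYP-D3(BJ)/def2-SVP in the gas phase and every barrier as measured from the separated molecules. For the saddle point we get a barrier of 14.8 kcal/mol at ωB97M-V/def2-TZVP//B3LYP-D3(BJ)/def2-SVP in the gas phase, in electronic energy, above the separated molecules. The blind forecast of 17.0 kcal/mol for the barrier in electronic energy above the separated molecules at ωB97M-V/def2-TZVP//B3LYP-D3(BJ)/def2-SVP in the gas phase turned out 2.2 kcal/mol too high.

Now we walk through the kinds of energy. Next on the board comes a barrier of 16.2 kcal/mol at ωB97M-V/def2-TZVP//B3LYP-D3(BJ)/def2-SVP in the gas phase, in electronic energy with zero-point energy, above the separated molecules. The enthalpy of activation is the heat content of the saddle point minus that of the separated molecules, with zero-point and thermal vibrational energy counted in each. Beside it we write a barrier of 15.4 kcal/mol at ωB97M-V/def2-TZVP//B3LYP-D3(BJ)/def2-SVP in the gas phase, in enthalpy, above the separated molecules. The free energy column opens with a barrier of 28.4 kcal/mol at ωB97M-V/def2-TZVP//B3LYP-D3(BJ)/def2-SVP in the gas phase, in free energy (harmonic, 1 atm), above the separated molecules. Changing how the low modes are treated leaves us with a barrier of 28.2 kcal/mol at ωB97M-V/def2-TZVP//B3LYP-D3(BJ)/def2-SVP in the gas phase, in free energy (low modes after Grimme, 1 atm), above the separated molecules. Changing the standard state instead gives us a barrier of 26.5 kcal/mol at ωB97M-V/def2-TZVP//B3LYP-D3(BJ)/def2-SVP in the gas phase, in free energy (harmonic, 1 M), above the separated molecules. With both changes in place we arrive at a barrier of 26.3 kcal/mol at ωB97M-V/def2-TZVP//B3LYP-D3(BJ)/def2-SVP in the gas phase, in free energy (low modes after Grimme, 1 M), above the separated molecules.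

Let's keep the geometries and change the method. Side by side, on the geometries optimised at B3LYP-D3(BJ)/def2-SVP, the saddle point's and those of the minima on both sides, the barrier in electronic energy above the separated molecules in the gas phase comes to 10.1 kcal/mol at B3LYP-D3(BJ)/def2-SVP, 16.2 kcal/mol at B3LYP/6-31G(d), 9.0 kcal/mol at PBE0-D3(BJ)/def2-SVP, 15.3 kcal/mol at ωB97X-D/6-311+G(d,p) and 14.8 kcal/mol at ωB97M-V/def2-TZVP. Taking them one at a time, set against B3LYP-D3(BJ)/def2-SVP, B3LYP/6-31G(d)//B3LYP-D3(BJ)/def2-SVP raises the barrier, counted from the separated molecules, by 6.1 kcal/mol; both barriers are in electronic energy in the gas phase. Next, set against B3LYP-D3(BJ)/def2-SVP, PBE0-D3(BJ)/def2-SVP//B3LYP-D3(BJ)/def2-SVP lowers the barrier, counted from the separated molecules, by 1.1 kcal/mol; both barriers are in electronic energy in the gas phase. And for the third, set against B3LYP-D3(BJ)/def2-SVP, ωB97X-D/6-311+G(d,p)//B3LYP-D3(BJ)/def2-SVP raises the barrier, counted from the separated molecules, by 5.2 kcal/mol; both barriers are in electronic energy in the gas phase.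

Where does the step lead? We write a -45.7 kcal/mol reaction energy at ωB97M-V/def2-TZVP//B3LYP-D3(BJ)/def2-SVP in the gas phase, in electronic energy, between the minima at the two ends of the path. We also have a -42.1 kcal/mol reaction energy at B3LYP-D3(BJ)/def2-SVP in the gas phase, in electronic energy, between the minima at the two ends of the path. Last comes a -50.3 kcal/mol reaction energy at ωB97M-V/def2-TZVP//B3LYP-D3(BJ)/def2-SVP in the gas phase, in electronic energy, between the separate, relaxed molecules of the two sides. The blind forecast of -35.0 kcal/mol for the reaction energy in electronic energy between the separate, relaxed molecules of the two sides at ωB97M-V/def2-TZVP//B3LYP-D3(BJ)/def2-SVP in the gas phase turned out 15.3 kcal/mol too high.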